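I start at the reactant end, with every bond still as drawn. The starting material is `[H]/[N:4]=[NH+:6]\[C-:7](N)[C@H:2](C)O`. C7 carries the formal negative charge and an amino group, and it is bonded on one side to N6 and on the other to C2. N6 is the positively charged nitrogen, and it is double-bonded to the terminal nitrogen N4, which holds one hydrogen of its own. C2 is the carbinol carbon: it bears a methyl group, a hydroxyl group and the hydrogen H2.

The product is `C/[C:2](O)=[C:7](/N)[NH:6][NH2:4]`. Reading one drawing against the other, H2 has left carbon and now sits on the terminal nitrogen. C2-H2 breaks and N4-H2 forms. In the drawn structures C7-C2 rises to a double bond, and N6-N4 drops to a single bond. Both formal charges are gone, and what remains is an enol that carries an amino group and a hydrazine group on the same carbon. The atoms that take part are H2, C2, C7, N6 and N4, so the hydrogen travels around a ring of five atoms.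

That leaves me with practical questions. How high is the climb? Where on the path does its top lie? Is the hydrogen let go by carbon and picked up by nitrogen in a single motion, or does one event wait for the other?

Two conventions are needed to follow the path. For the energies, the level is B3LYP-D3(BJ)/def2-SVP in the gas phase and the energies are given in electronic energy, unless something else is named; a barrier is counted from the minimum at the reactant end of the path. For the bonding, charges are IAO charges and bond orders are Wiberg bond orders in the IAO basis.

The thing to watch is H2 and its distance to each of its two partners. The calculation gives a point on the way up: at 25% of the stretch of the path in which the bonds change the electronic energy at B3LYP-D3(BJ)/def2-SVP in the gas phase is 13.6 kcal/mol above the minimum at the reactant end of the path, with N4-H2 at 1.97 Å (bond order 0.10), C2-H2 at 1.13 Å (0.83).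

Next comes the top of the hill. According to the calculation, the transition state comes at 46% of the stretch of the path in which the bonds change. For the height, the calculation gives a barrier of 22.1 kcal/mol in electronic energy above the minimum at the reactant end of the path at B3LYP-D3(BJ)/def2-SVP in the gas phase. A single-point energy on the same geometry gives a barrier of 21.3 kcal/mol in electronic energy above the minimum at the reactant end of the path at ωB97M-V/def2-TZVP//B3LYP-D3(BJ)/def2-SVP in the gas phase.

Now the question of timing for the two bonds to H2. The calculation finds that along the path C2-H2 and N4-H2 change together.

What is left is to see where H2 stands, and what the energy is, close to the product end. There the calculation finds that at 98% of the stretch of the path in which the bonds change the electronic energy at B3LYP-D3(BJ)/def2-SVP in the gas phase is -0.7 kcal/mol above the minimum at the reactant end of the path, with N4-H2 at 1.03 Å (bond order 0.87), C2-H2 at 2.26 Å (0.05).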